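Reacting atoms first, in `C[C-:2]([CH:9]=[CH2:1])[N+:8]#[C:6]c1ccccc1>>C[C:2]1=[CH:9][CH2:1][C:6](c2ccccc2)=[N:8]1`. C6 carries the phenyl group and sits at the end of the carbon-nitrogen triple bond, and N8 holds the formal plus charge. C2 holds the formal minus charge and bears the methyl group and the vinyl group, whose terminal carbon C1 is a methylene end with no substituent. As drawn, from left to right, this step is a 1,5-electrocyclisation of a C-vinyl nitrile ylide. C6-C1 forms, and no bond breaks as drawn. The product is a five-membered ring with one nitrogen. Within that ring, C2-C9 rises to a double bond, C9-C1 drops to a single bond and C6-N8 drops from a triple to a double bond.

Open questions for me: how close do C6 and C1 come at the saddle point, how far has each bond moved there, and does either end of the new bond change its charge? A note on conventions: the bond orders are of Wiberg's kind, in the IAO basis and the charges are IAO charges, at B3LYP-D3(BJ)/def2-SVP.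

The optimised saddle point has a C6-C1 distance of 2.45 Å at the transition state, against a C6-C1 distance of 1.51 Å at the product end of the path. The same structure shows a bond order of 0.31 for C6-C1 at the transition state, and C6-C1 has made 24% of its change in bond order. Along the chain it shows a bond order of 1.31 for C2-C9, a bond order of 1.59 for C9-C1 and a bond order of 1.38 for C2-N8. The transition state is early. Do the bond changes come in separate stages along the path? Along the path the bonds change in one stage.

Now the two ends of the new bond. The carbon bearing the phenyl group carries -0.07 e on C6 at the reactant end of the path and 0.02 e on C6 at the transition state. The methylene end carries -0.31 e on C1 at the reactant end of the path and -0.32 e on C1 at the transition state.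

How high is the climb? Convention from here on: the level is PBE0-D3(BJ)/def2-TZVP//B3LYP-D3(BJ)/def2-SVP in the gas phase, the energies are given in electronic energy and a barrier is counted from the reactant at its lowest located minimum, unless something else is named. In the calculation, one set of structures, the saddle point and the minima on both sides as optimised at B3LYP-D3(BJ)/def2-SVP, gives a barrier in electronic energy above the reactant at its lowest located minimum in the gas phase of 11.6 kcal/mol at B3LYP-D3(BJ)/def2-SVP, 11.8 kcal/mol at B3LYP/6-31G(d), 11.1 kcal/mol at B3LYP-D3(BJ)/def2-TZVP, 10.9 kcal/mol at PBE0-D3(BJ)/def2-SVP and 10.1 kcal/mol at PBE0-D3(BJ)/def2-TZVP. And with a continuum around the molecule? At B3LYP-D3(BJ)/def2-SVP, in electronic energy, the SMD (solvation model based on density) continuum model of toluene in place of the gas phase moves the barrier, counted from the reactant at its lowest located minimum, by 0.6 kcal/mol: the two values count as about the same. Where does the step end? The ring closure comes out with a -49.9 kcal/mol reaction energy at PBE0-D3(BJ)/def2-TZVP//B3LYP-D3(BJ)/def2-SVP in the gas phase, in electronic energy, between the reactant and the product, each at its lowest located minimum.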